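Let us begin with what the forecaster could see, and what stayed hidden. It had the structures, the bonds that change, the level of theory, the medium and the question. It had no energy, no length and no charge from any calculation. So put yourself in that seat and look at the same drawing.

Here is the step: `COC(=O)[C:2](C)=[N+:3]=[N-:4].C1COC(C[C:6]#[CH:9])O1>>COC(=O)[C@@:2]1(C)[N:3]=[N:4][CH:9]=[C:6]1CC1OCCO1`. As drawn, from left to right, this step is a 1,3-dipolar cycloaddition of a diazo compound to an alkyne. For this lecture, partner A is `COC(=O)[C:2](C)=[N+:3]=[N-:4]`, which bears C2, N3 and N4, and partner B is `[CH:9]#[C:6]CC1OCCO1`, which bears C6 and C9.

What can you read off by eye? C2 carries a methyl group and an ester group, and it is joined to N3, which is joined to N4. On the other molecule, C9 is the end of the triple bond and bears its hydrogen. C6 bears a methylene arm that ends in a dioxolane ring. Two new bonds form, C2-C6 and N4-C9, while C2-N3 drops to a single bond and C6-C9 drops from a triple to a double bond. The product holds a five-membered ring made of C2, N3, N4, C9 and C6.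

Now reason along with the forecaster. How high should the barrier be? The forecaster reasoned that the alkyne was a plain hydrocarbon-type triple bond, so it expected no strong electronic push. The forecaster argued that joining C2 to C6 should bring the methyl and ester groups close to the arm on C6. That closeness should push the barrier up and should stretch C2-C6 at the saddle point. And the other new bond? The forecaster reasoned that nitrogen ends of diazo units lag the carbon end, so it expected N4-C9 to be the longer of the two. The forecaster pictured both partners still near their isolated shapes, and it concluded that the saddle point should have a central position.

Now open the calculation and take the questions one at a time. The transition state is s-trans at the carbonyl group on C2, and its reacting atoms form a ring of five atoms. Look at the carbon-carbon contact in that ring. The optimised structure has a C2-C6 distance of 2.29 Å at the transition state. The forecast of 2.30 Å for C2-C6 was 0.01 Å too long, which counts as a hit. Turn to the contact between nitrogen and carbon. Here the saddle point shows an N4-C9 distance of 2.17 Å. The forecast of 2.36 Å for N4-C9 was 0.19 Å too long. You can set both beside the finished ring, with a C2-C6 distance of 1.51 Å at the product end of the path and an N4-C9 distance of 1.42 Å.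

Where, then, does the saddle point stand on the way from reactants to product? By bond order is meant the Wiberg bond order in the IAO basis, by charge the IAO charge, at B3LYP-D3(BJ)/def2-SVP. For the new bonds you find a C2-C6 bond order of 0.28 at the transition state and an N4-C9 bond order of 0.32. Inside the partners you find a C2-N3 bond order of 1.23, a C6-C9 bond order of 2.52 and an N3-N4 bond order of 2.28. At the transition state, N4-C9 and C2-C6 are about equally far along. The two forming bonds have made 29% of their change in bond order on average at the transition state. The blind forecast that the transition state would be central does not hold: the saddle point is early.

And the course of the path as a whole? The path runs in one stage.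

What about charge? Here partner A has given up 0.06 e of charge at the transition state, and partner B has taken up 0.06 e of charge at the transition state. On the diazo carbon, the path starts with -0.12 e on C2 at the reactant end of the path and arrives at -0.02 e on C2 at the transition state.

What do the frontier orbitals offer? Partner A has the HOMO of partner A at -6.4 eV at B3LYP-D3(BJ)/def2-SVP and the LUMO of partner A at -1.8 eV at B3LYP-D3(BJ)/def2-SVP. Partner B has the HOMO of partner B at -6.9 eV at B3LYP-D3(BJ)/def2-SVP and the LUMO of partner B at 1.0 eV at B3LYP-D3(BJ)/def2-SVP. The gap from the HOMO of partner A to the LUMO of partner B at B3LYP-D3(BJ)/def2-SVP, 7.4 eV, is larger than the gap from the HOMO of partner B to the LUMO of partner A at B3LYP-D3(BJ)/def2-SVP, 5.1 eV.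

Now we come to energies, and energies are given in electronic energy at ωB97M-V/def2-TZVP//B3LYP-D3(BJ)/def2-SVP in the gas phase and a barrier is counted from the separated molecules, unless something else is named. What does it cost to reach the saddle shape? The bill for the diazo molecule is 20.9 kcal/mol of electronic energy to distort partner A into its transition-state shape at B3LYP-D3(BJ)/def2-SVP in the gas phase. The alkyne's bill is 13.1 kcal/mol of electronic energy to distort partner B into its transition-state shape at B3LYP-D3(BJ)/def2-SVP in the gas phase. Against both stands an electronic interaction energy of -23.2 kcal/mol between the two distorted partners at the transition state at B3LYP-D3(BJ)/def2-SVP in the gas phase.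

What does the whole step release? For that the calculation has a -50.6 kcal/mol reaction energy at ωB97M-V/def2-TZVP//B3LYP-D3(BJ)/def2-SVP in the gas phase, in electronic energy, between the separate, relaxed molecules of the two sides.

That leaves the climb itself. With the geometry method alone you get a barrier of 10.9 kcal/mol at B3LYP-D3(BJ)/def2-SVP in the gas phase, in electronic energy, above the separated molecules. The reference value for this lecture is a barrier of 16.4 kcal/mol at ωB97M-V/def2-TZVP//B3LYP-D3(BJ)/def2-SVP in the gas phase, in electronic energy, above the separated molecules. The blind forecast of 23.0 kcal/mol for the barrier in electronic energy above the separated molecules at ωB97M-V/def2-TZVP//B3LYP-D3(BJ)/def2-SVP in the gas phase was 6.6 kcal/mol too high.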